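Let us put the step on the board: `C/[N:5]=[CH:7]/[CH:4]=[CH:8]\[O:1][C:9](=O)c1ccc(Br)cc1>>C[N:5](/[CH:7]=[CH:4]\[CH:8]=[O:1])[C:9](=O)c1ccc(Br)cc1`. On the left, N5 carries a methyl group and stands double-bonded to C7. C8 is bonded to O1, and O1 carries C9, a carbonyl carbon that also bears the bromophenyl ring. C4 sits between C7 and C8, so N5 and O1 are the two ends of one chain. On the right, N5 carries the methyl group, C7 and C9, and O1 is the aldehyde oxygen on C8. Reading across, N5-C9 forms and O1-C9 breaks. In the drawing, C7-C4 rises to a double bond and C8-O1 rises to a double bond, while N5-C7 drops to a single bond and C4-C8 drops to a single bond.

The step drawn here, read from left to right, is a 1,5-shift of an acyl group from oxygen to nitrogen.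

What can we say from the structures alone? The forecaster reasoned that the nucleophile was preorganised and that the cyclic geometry was favourable. The forecaster argued that a polarised transition state would find no solvent to stabilise its charge separation. It also reasoned that the conjugation of the starting chain would have to be disrupted. It expected a barrier set by these opposing demands. The forecaster reasoned that the product side should gain from three trades: an ester for an amide, an enol for an aldehyde, an imine for a conjugated enamide. It expected a clearly downhill step.

Before any energy goes on the board, we fix the convention: energies are given in electronic energy at ωB97M-V/def2-TZVP//B3LYP-D3(BJ)/def2-SVP in the gas phase, unless something else is named, and a barrier is counted from the reactant at its lowest located minimum. The calculation places the saddle point at a barrier of 14.2 kcal/mol in electronic energy above the reactant at its lowest located minimum at ωB97M-V/def2-TZVP//B3LYP-D3(BJ)/def2-SVP in the gas phase. On the height of this saddle point: the blind forecast of 27.0 kcal/mol for the barrier in electronic energy above the reactant at its lowest located minimum at ωB97M-V/def2-TZVP//B3LYP-D3(BJ)/def2-SVP in the gas phase was 12.8 kcal/mol too high.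

From where do we count? Take the other zero, and the same saddle point sits at a barrier of 9.7 kcal/mol in electronic energy above the minimum at the reactant end of the path at ωB97M-V/def2-TZVP//B3LYP-D3(BJ)/def2-SVP in the gas phase.

Now we keep the geometries and vary the method: the barrier in electronic energy above the reactant at its lowest located minimum in the gas phase, always with the saddle point and the minima on both sides as optimised at B3LYP-D3(BJ)/def2-SVP, comes to 12.6 kcal/mol at B3LYP-D3(BJ)/def2-SVP, 15.5 kcal/mol at M06-2X/def2-TZVP, 12.3 kcal/mol at ωB97X-D/def2-SVP and 14.2 kcal/mol at ωB97M-V/def2-TZVP. We can take these one at a time. For the first comparison, in electronic energy in the gas phase, the change from B3LYP-D3(BJ)/def2-SVP to M06-2X/def2-TZVP//B3LYP-D3(BJ)/def2-SVP raises the barrier, counted from the reactant at its lowest located minimum, by 2.9 kcal/mol. The second comparison stays on the smaller basis: in electronic energy in the gas phase, the change from B3LYP-D3(BJ)/def2-SVP to ωB97X-D/def2-SVP//B3LYP-D3(BJ)/def2-SVP moves the barrier, counted from the reactant at its lowest located minimum, by 0.3 kcal/mol, which counts as about the same.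

Solvent comes last. Going from the gas phase to a conductor-like polarizable continuum model of acetonitrile at B3LYP-D3(BJ)/def2-SVP, in electronic energy, lowers the barrier, counted from the reactant at its lowest located minimum, by 2.6 kcal/mol, and going from the gas phase to the SMD (solvation model based on density) continuum model of acetonitrile at B3LYP-D3(BJ)/def2-SVP, in electronic energy, lowers the barrier, counted from the reactant at its lowest located minimum, by 2.9 kcal/mol. Two further continuum models finish this part of the board: going from the gas phase to a conductor-like polarizable continuum model of toluene at B3LYP-D3(BJ)/def2-SVP, in electronic energy, lowers the barrier, counted from the reactant at its lowest located minimum, by 1.3 kcal/mol, and going from the gas phase to the SMD (solvation model based on density) continuum model of toluene at B3LYP-D3(BJ)/def2-SVP, in electronic energy, lowers the barrier, counted from the reactant at its lowest located minimum, by 1.9 kcal/mol.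

Where does the step lead? The two sides show a -2.2 kcal/mol reaction energy in electronic energy between the separate, relaxed molecules of the two sides at ωB97M-V/def2-TZVP//B3LYP-D3(BJ)/def2-SVP in the gas phase. The blind forecast of -17.0 kcal/mol for the reaction energy in electronic energy between the separate, relaxed molecules of the two sides at ωB97M-V/def2-TZVP//B3LYP-D3(BJ)/def2-SVP in the gas phase was 14.8 kcal/mol too low. The path ends with a -3.9 kcal/mol reaction energy in electronic energy between the minima at the two ends of the path at ωB97M-V/def2-TZVP//B3LYP-D3(BJ)/def2-SVP in the gas phase. We also write down a -5.4 kcal/mol reaction energy in electronic energy between the minima at the two ends of the path at B3LYP-D3(BJ)/def2-SVP in the gas phase.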